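The ring of atoms in which the bonds change at the saddle point of `Cl/[CH:7]=[CH:3]/[CH:1]=[CH2:2].N#C[C:8](C#N)=[CH2:5]>>N#C[C:8]1(C#N)[C@@H:7](Cl)[CH:3]=[CH:1][CH2:2][CH2:5]1` has six members: C2, C1, C3, C7, C8 and C5, in that order. The step drawn here, read from left to right, is a Diels-Alder reaction.

In the first reactant, C7 carries the chlorine and C2 is a methylene end, with C3 and C1 between them in a chain of four carbons. In the second reactant, C8 carries two cyano groups and is doubly bonded to the methylene carbon C5. The new bonds are C2-C5 and C7-C8, and the product holds a ring of six carbons with the chlorine on C7 and both cyano groups on C8. C1-C3 rises to a double bond; C2-C1, C3-C7 and C5-C8 each drop to a single bond.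

The saddle point and the minima on both sides were optimised at B3LYP-D3(BJ)/def2-SVP in the gas phase, and each other level in this discussion is a single point on those geometries. Two matters are open for this one case. In which direction and by how much does each change of level shift the barrier? What height and what reaction energy does each level assign to the step? Unless something else is named, barriers are counted from the separated molecules and given in electronic energy, in the gas phase, at B3LYP-D3(BJ)/def2-SVP.

The shifts come first. A change of basis set alone opens the series: going from B3LYP-D3(BJ)/def2-SVP to B3LYP-D3(BJ)/6-31G(d)//B3LYP-D3(BJ)/def2-SVP, in electronic energy in the gas phase, moves the barrier, counted from the separated molecules, by 0.0 kcal/mol: the two values count as about the same. The original basis set returns for the next level: going from B3LYP-D3(BJ)/def2-SVP to B3LYP/def2-SVP//B3LYP-D3(BJ)/def2-SVP, in electronic energy in the gas phase, raises the barrier, counted from the separated molecules, by 9.9 kcal/mol. Both parts of the name differ in the level after it: going from B3LYP-D3(BJ)/def2-SVP to B3LYP/6-31G(d)//B3LYP-D3(BJ)/def2-SVP, in electronic energy in the gas phase, raises the barrier, counted from the separated molecules, by 9.9 kcal/mol. Then a different functional appears with the original basis set: going from B3LYP-D3(BJ)/def2-SVP to PBE0-D3(BJ)/def2-SVP//B3LYP-D3(BJ)/def2-SVP, in electronic energy in the gas phase, lowers the barrier, counted from the separated molecules, by 1.8 kcal/mol. The series closes with a new functional and a new basis set: going from B3LYP-D3(BJ)/def2-SVP to M06-2X/6-311+G(d,p)//B3LYP-D3(BJ)/def2-SVP, in electronic energy in the gas phase, raises the barrier, counted from the separated molecules, by 4.4 kcal/mol.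

The barriers themselves stand in the same sequence, starting from the geometry's own level. The step has a barrier that comes to 5.8 kcal/mol in electronic energy above the separated molecules at B3LYP-D3(BJ)/def2-SVP in the gas phase. The second entry is a barrier that comes to 5.8 kcal/mol in electronic energy above the separated molecules at B3LYP-D3(BJ)/6-31G(d)//B3LYP-D3(BJ)/def2-SVP in the gas phase. The third entry is a barrier that comes to 15.7 kcal/mol in electronic energy above the separated molecules at B3LYP/def2-SVP//B3LYP-D3(BJ)/def2-SVP in the gas phase. The calculation continues with a barrier that comes to 15.7 kcal/mol in electronic energy above the separated molecules at B3LYP/6-31G(d)//B3LYP-D3(BJ)/def2-SVP in the gas phase. Next comes a barrier that comes to 4.0 kcal/mol in electronic energy above the separated molecules at PBE0-D3(BJ)/def2-SVP//B3LYP-D3(BJ)/def2-SVP in the gas phase. The sequence ends with a barrier that comes to 10.2 kcal/mol in electronic energy above the separated molecules at M06-2X/6-311+G(d,p)//B3LYP-D3(BJ)/def2-SVP in the gas phase.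

Now the reaction energies, in the same sequence of levels. The geometry's own level assigns the step a -41.7 kcal/mol reaction energy in electronic energy between the separate, relaxed molecules of the two sides at B3LYP-D3(BJ)/def2-SVP in the gas phase. The second entry is a -41.2 kcal/mol reaction energy in electronic energy between the separate, relaxed molecules of the two sides at B3LYP-D3(BJ)/6-31G(d)//B3LYP-D3(BJ)/def2-SVP in the gas phase. The third entry is a -31.6 kcal/mol reaction energy in electronic energy between the separate, relaxed molecules of the two sides at B3LYP/def2-SVP//B3LYP-D3(BJ)/def2-SVP in the gas phase. The fourth entry is a -31.0 kcal/mol reaction energy in electronic energy between the separate, relaxed molecules of the two sides at B3LYP/6-31G(d)//B3LYP-D3(BJ)/def2-SVP in the gas phase. The fifth entry is a -51.4 kcal/mol reaction energy in electronic energy between the separate, relaxed molecules of the two sides at PBE0-D3(BJ)/def2-SVP//B3LYP-D3(BJ)/def2-SVP in the gas phase. The sixth entry is a -45.3 kcal/mol reaction energy in electronic energy between the separate, relaxed molecules of the two sides at M06-2X/6-311+G(d,p)//B3LYP-D3(BJ)/def2-SVP in the gas phase.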